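Which bonds change when this tetrahedral adduct meets the pyridone, what does the saddle point look like, and what does the step cost?

Let us read the groups off the drawing first: `[C@H](NC(C)=O)([C@]([NH2+:8]CCC)(OCC(F)(F)F)[O-:4])CSCc1c(nc(CO)c(C)n1)C.c1cc[c:5]([nH:10]c1)=[O:1]>>Cc1nc(c(nc1CSC[C@@H](NC(C)=O)[C@@]([OH:4])(OCC(F)(F)F)[NH:8]CCC)C)CO.[n:10]1[c:5]([OH:1])cccc1`. In the substrate, one carbon carries O4, with a formal negative charge, and N8, with a formal positive charge. That carbon also bears a trifluoroethoxy group and a neighbouring carbon with an acetylamino group and a sulfur-linked side chain. N8 bears a propyl group and two hydrogens, one of them H8. The pyridone is a six-membered ring in which N10 bears H10, and C5 next to it carries O1 as a carbonyl oxygen.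

Now compare the two sides. Two bonds form, O4-H10 and H8-O1, and two break, N8-H8 and N10-H10. In the products, O4 carries the former H10 and N8 has lost its formal charge, while the ring is a hydroxypyridine with the former H8 on O1 and no hydrogen on N10. The step is a proton relay by way of 2-pyridone that turns a zwitterionic tetrahedral adduct into the neutral one.

What would one predict from the structures alone? The forecaster reasoned that a charge-separated species on one carbon would be very poorly stabilised. It reasoned that neutralising these charges should release a great deal of energy despite the cost of the hydroxypyridine tautomer. The forecaster concluded that the barrier should pay for little beyond finishing the shift of the two protons. The forecaster reasoned that O4 should be the strongest base present. It expected H10 to sit mainly on O4 at the saddle point. It also expected N8-H8 to be clearly stretched there, because the ammonium should be acidic and O1 should grow more basic as H10 left.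

So what does the saddle point look like? The computed structure shows O4-H10 of length 1.15 Å and H8-O1 at 1.51 Å and N8-H8 at 1.09 Å and N10-H10 at 1.35 Å in the transition structure. For the bond to the oxyanion oxygen, the guess of 1.15 Å for O4-H10 was right to the printed digit. The forecast of 1.20 Å for N8-H8 came out 0.11 Å too long. The bonds that break have N8-H8 measuring 1.05 Å at the reactant end of the path and N10-H10 measuring 1.05 Å at the path's start. The bonds that form have O4-H10 measuring 0.99 Å in the path's last minimum and H8-O1 measuring 1.01 Å at the path's end.

Lengths are one measure, and bond orders are another. GFN2-xTB supplied the bond orders, of Wiberg's kind. The bonds that form show an O4-H10 bond order of 0.50 in the transition structure and an H8-O1 bond order of 0.18. The bonds that break show an N8-H8 bond order of 0.70 and an N10-H10 bond order of 0.36. On the pyridone carbon, the computation yields an O1-C5 bond order of 1.40.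

Now the cost. Barriers count from the minimum on the reactant side, in gas-phase electronic energy, where nothing else is named; at the start of the path the molecules lie together as one complex. Behind both energies and geometries stands a neural network potential named OrbMol v2. The step has a barrier that comes to 4.4 kcal/mol. The blind guess of 3.0 kcal/mol for the barrier proved 1.4 kcal/mol too low. The two sides of the step are separated by a -1.4 kcal/mol reaction energy between the two end minima, with the products still together as one complex. At this level, and between these minima, the step releases less energy than the forecaster expected. A single initial conformer stands behind the barrier. The potential approximates ωB97M-V with def2-TZVPD. The energy of the saddle point was lowered by three tenths of a kcal/mol, to agree with DFT on like steps.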